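What could be seen before any calculation, and what not? The forecaster had the two drawn structures, the list of bonds that change, and the method to be used; it had no energy, no length and no bond order. The reactant is `C=[C:8]1/[C:9](=[C:3](\N)O)C[CH2:2]1`. It is a four-membered carbon ring in which C8 carries an exocyclic methylene group and is joined to the ring methylene C2. The neighbouring ring atom C9 carries an exocyclic double bond to C3, and C3 bears the amino and the hydroxy group. The product is `C=[C:8]1[C@:3](N)(O)[C:9]12C[CH2:2]2`. To get there, C2-C8 breaks, C2-C9 forms, and C3-C8 forms, while C3-C9 drops to a single bond. The drawn product has two three-membered rings that share the atom C9.

The forecaster reasoned that the amino and hydroxy groups make C3 able to push electron density toward C8, but it mistook C3 for the nucleophilic end of the C3-C9 double bond, which with these donors is C9. On that premise, it reasoned that the methylene group on C8 could take up that density, so that weakening C2-C8 should cost less. The forecaster judged that a small ring and a spiro junction are made from the starting ring, so the step should run upward in energy. A transition state close to the product in geometry was therefore expected. The forecaster pictured C2-C8 as stretched beyond a normal bond there, and it pictured C3-C8 as still long but within bonding distance. The barrier was expected to be considerable all the same.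

What has to be known first is the geometry of the saddle point. How is it identified? The optimised structure has a single imaginary frequency of 489i cm-1, and the reacting atoms form a ring of four. Where does the closing bond stand? The saddle point shows a C3-C8 distance of 1.50 Å at the transition state, to be set beside a C3-C8 distance of 1.49 Å at the product end of the path. On that length, the blind forecast of 2.25 Å for C3-C8 at the transition state came out 0.75 Å too long. And the bond that has to go? It starts from a C2-C8 distance of 1.53 Å at the reactant end of the path and is found with a C2-C8 distance of 1.85 Å at the transition state. The forecast of 2.15 Å for C2-C8 came out 0.30 Å too long. The third bond of the set comes with a C2-C9 distance of 1.80 Å.

Lengths alone do not tell how much bonding is there, and a second measure is needed. A word on definitions: by bond order is meant the Wiberg bond order in the IAO basis, by charge the IAO charge, at B3LYP-D3(BJ)/def2-SVP. By that measure, C3-C8 has made 95% of its change in bond order at the transition state, and C2-C8 has made 52% of its change in bond order. For the bond that makes one of the three-membered rings, C2-C9 has made 46% of its change in bond order. Which of these moves in the imaginary mode? Of the stretching of the three forming and breaking bonds in the imaginary mode, C2-C8 makes up 84%, whereas of the stretching of the three forming and breaking bonds in the imaginary mode, C3-C8 makes up 2%. As for the sequence, along the path C2-C8 lags behind C3-C8, and along the path C3-C8 changes before C2-C9. Is there a resting point on the way? In the calculation the path runs in one stage. Over the whole set, the three forming and breaking bonds have made 64% of their change in bond order on average at the transition state. That leads to the position of the saddle point: the blind forecast that the transition state would be late holds: this is a late transition state.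

Only the energies remain, and they need a convention. Here energies are given in electronic energy at ωB97M-V/def2-TZVP//B3LYP-D3(BJ)/def2-SVP in the gas phase, unless something else is named, and a barrier is counted from the minimum at the reactant end of the path. How do the two ends compare? The calculation finds a 32.6 kcal/mol reaction energy in electronic energy between the minima at the two ends of the path at ωB97M-V/def2-TZVP//B3LYP-D3(BJ)/def2-SVP in the gas phase. How high is the climb? The computed path has an 85.5 kcal/mol barrier in electronic energy above the minimum at the reactant end of the path at ωB97M-V/def2-TZVP//B3LYP-D3(BJ)/def2-SVP in the gas phase. Against this value, the blind forecast of 38.0 kcal/mol for the barrier in electronic energy above the minimum at the reactant end of the path at ωB97M-V/def2-TZVP//B3LYP-D3(BJ)/def2-SVP in the gas phase came out 47.5 kcal/mol too low.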